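A: In `C/[N:4]=[C:5](\O)[C:2](C)(O)[C:1](C)=O>>C[N:4]([C:1](C)=O)/[C:5](O)=[C:2](\C)O`, N4-C1 forms and C1-C2 breaks.

B: What does each of those atoms carry as drawn?

A: On the left, C1 holds a methyl group and a carbonyl oxygen and is bonded to C2. C2 holds a methyl group and a hydroxyl group and is also bonded to C5. C5 holds a hydroxyl group and is double-bonded to N4, which carries a methyl group.

B: And on the right?

A: C1 keeps its methyl group and its carbonyl oxygen, and it now sits on N4. N4 keeps its methyl group and stays bonded to C5. C5 and C2 each keep their hydroxyl group, and C2 keeps its methyl group.

B: So the acetyl unit moves from C2 to N4. What happens to the other two bonds on the list?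

A: C5-C2 rises to a double bond and N4-C5 drops to a single bond.

B: Which atoms make up the ring at the transition state?

A: The reacting atoms N4, C5, C2 and C1 form a ring of four atoms there. N4 is joined to C5, C5 to C2 and C2 to C1, and the new bond N4-C1 closes the ring.

B: In how many stages does the path run?

A: The path runs in one stage.

B: Then to the path itself. What energies and bond orders do we read along it?

A: What follows is electronic energy at B3LYP-D3(BJ)/def2-SVP in the gas phase wherever nothing else is named, with each barrier counted from the minimum at the reactant end of the path. Charges are IAO charges and bond orders are Wiberg bond orders in the IAO basis.

B: Take N4-C1 and C1-C2 at the top of the path. Where do they stand there?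

A: 39% into the stretch of the path in which the bonds change, the electronic energy at B3LYP-D3(BJ)/def2-SVP in the gas phase stands at 40.4 kcal/mol above the minimum at the reactant end of the path; N4-C1 is 1.58 Å long (bond order 0.74), C1-C2 is 1.95 Å long (0.48).

B: How high is that top, counted as a barrier?

A: The calculation finds a barrier in electronic energy above the minimum at the reactant end of the path at B3LYP-D3(BJ)/def2-SVP in the gas phase that comes to 40.4 kcal/mol. Beside it stands a barrier in electronic energy above the minimum at the reactant end of the path at ωB97M-V/def2-TZVP//B3LYP-D3(BJ)/def2-SVP in the gas phase that comes to 42.2 kcal/mol.

B: Where does the transition state lie?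

A: The transition state lies at 39% of the stretch of the path in which the bonds change. Judged by how far the bond changes have come, the transition state is central.

B: Do the bond that forms and the bond that breaks change together or one after the other?

A: N4-C1 is further along than C1-C2 at the transition state. N4-C1 is half changed at 32% of the stretch of the path in which the bonds change, and C1-C2 is half changed at 40% of that stretch.

B: What do N4-C1 and C1-C2 look like on the far side of the transition state?

A: 75% into the stretch of the path in which the bonds change, the electronic energy at B3LYP-D3(BJ)/def2-SVP in the gas phase stands at 20.0 kcal/mol above the minimum at the reactant end of the path; N4-C1 is 1.43 Å long (bond order 0.99), C1-C2 is 2.58 Å long (0.06). At 75% of that stretch the path is not yet at its end: the energy there lies 23.2 kcal/mol above the minimum at the product end of the path. The step comes out with a -3.2 kcal/mol reaction energy in electronic energy between the minima at the two ends of the path at B3LYP-D3(BJ)/def2-SVP in the gas phase.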